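Start with the drawing, and read it group by group: `C/[N:9]=[N+:5](\C)[N-:4]C(=O)C(F)(F)F.CCOC(=O)[C:3]#[CH:7]>>CCOC(=O)[C:3]1=[CH:7][N:9](C)[N:5](C)[N:4]1C(=O)C(F)(F)F`. What sits on the reacting atoms? In the chain of three nitrogens, N9 carries a methyl group and N5 carries another, along with the formal positive charge. N4 carries the formal negative charge and the trifluoroacetyl group. On the alkyne, C3 bears the ester group and C7 bears a single hydrogen. Now follow the bonds. N9-C7 forms, N4-C3 forms, and the atoms N9, N5, N4, C3 and C7 close into a ring of five atoms. N9-N5 drops to a single bond, and C7-C3, drawn triple on the left, is drawn double on the right. The step drawn here, read from left to right, is a 1,3-dipolar cycloaddition of an azimine to an alkyne.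

How high should the barrier be? The forecaster reasoned that the trifluoroacetyl group would temper the dipole and that the ester on the alkyne would compensate. It expected an activated but not especially fast cycloaddition. And the energy of the whole step? The forecaster argued that two pi bonds would be traded for two new sigma bonds. It expected the strong carbon-nitrogen bonds gained to outweigh the weak nitrogen-nitrogen framework retained. The forecaster reasoned that the loss of the charge-separated dipole would make the step downhill.

Now you need a convention: unless something else is named, an energy here is an electronic energy at ωB97M-V/def2-TZVP on geometries from B3LYP-D3(BJ)/def2-SVP in the gas phase, and a barrier is counted from the separated molecules. On that footing, the calculation arrives at a 9.5 kcal/mol barrier in electronic energy above the separated molecules at ωB97M-V/def2-TZVP//B3LYP-D3(BJ)/def2-SVP in the gas phase. On the height of the climb, the blind forecast of 14.0 kcal/mol for the barrier in electronic energy above the separated molecules at ωB97M-V/def2-TZVP//B3LYP-D3(BJ)/def2-SVP in the gas phase came out 4.5 kcal/mol too high.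

Where does that count begin? A second count brings you to a 17.3 kcal/mol barrier in electronic energy above the complex of the two partners at ωB97M-V/def2-TZVP//B3LYP-D3(BJ)/def2-SVP in the gas phase. How far apart do the two starting points lie? Counted from the complex of the two partners the barrier in electronic energy at B3LYP-D3(BJ)/def2-SVP in the gas phase is 11.1 kcal/mol higher than counted from the separated molecules. Keep basis-set superposition in mind: with a double-zeta basis, partners that sit close use each other's basis functions, so the complex and the saddle point both come out a few kcal/mol too low relative to the separated molecules.

Now turn to the method. What happens to the same saddle point under other functionals and basis sets? With the saddle point and the minima on both sides kept as optimised at B3LYP-D3(BJ)/def2-SVP, the barrier in electronic energy above the separated molecules in the gas phase comes to 2.8 kcal/mol at B3LYP-D3(BJ)/def2-SVP, 2.5 kcal/mol at B3LYP-D3(BJ)/6-31G(d), 11.2 kcal/mol at M06-2X/def2-TZVP, 12.1 kcal/mol at ωB97X-D/def2-TZVP and 9.5 kcal/mol at ωB97M-V/def2-TZVP. Take the shifts one at a time: going from B3LYP-D3(BJ)/def2-SVP to B3LYP-D3(BJ)/6-31G(d)//B3LYP-D3(BJ)/def2-SVP, in electronic energy in the gas phase, moves the barrier, counted from the separated molecules, by 0.3 kcal/mol, which counts as about the same. Next, going from B3LYP-D3(BJ)/def2-SVP to M06-2X/def2-TZVP//B3LYP-D3(BJ)/def2-SVP, in electronic energy in the gas phase, raises the barrier, counted from the separated molecules, by 8.4 kcal/mol. And finally, going from B3LYP-D3(BJ)/def2-SVP to ωB97X-D/def2-TZVP//B3LYP-D3(BJ)/def2-SVP, in electronic energy in the gas phase, raises the barrier, counted from the separated molecules, by 9.3 kcal/mol.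

Where does the step lead? The path has a reaction energy of -57.7 kcal/mol in electronic energy between the minima at the two ends of the path at ωB97M-V/def2-TZVP//B3LYP-D3(BJ)/def2-SVP in the gas phase. The calculation also has a reaction energy of -58.0 kcal/mol in electronic energy between the minima at the two ends of the path at B3LYP-D3(BJ)/def2-SVP in the gas phase. The two sides show a reaction energy of -66.6 kcal/mol in electronic energy between the separate, relaxed molecules of the two sides at ωB97M-V/def2-TZVP//B3LYP-D3(BJ)/def2-SVP in the gas phase. The blind forecast of -38.0 kcal/mol for the reaction energy in electronic energy between the separate, relaxed molecules of the two sides at ωB97M-V/def2-TZVP//B3LYP-D3(BJ)/def2-SVP in the gas phase came out 28.6 kcal/mol too high.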